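`CO[CH2:9][NH2:1].O=[C:2]=[NH:3]`

The question is what barrier the calculation gives for the step drawn here, where this step stands among its class, and what carries over to a next step of that class. A methoxy group and the amino nitrogen N1 sit on the carbon C9 of methoxymethanamine, and isocyanic acid has its carbon C2 between an oxygen and the nitrogen N3, in the reaction `CO[CH2:9][NH2:1].O=[C:2]=[NH:3]>>[H]/[N:1]=[CH:9]\OC.O=[CH:2][NH2:3]`. In this step a carbon-hydrogen bond forms, a hydrogen-nitrogen bond forms, a carbon-hydrogen bond breaks, a hydrogen-nitrogen bond breaks, a carbon-nitrogen single bond becomes a double bond and a carbon-nitrogen double bond becomes a single bond; the steps of its class, steps that start from two molecules, taken from a public data set and computed anew, all share this pattern of bonds between the same elements. The class takes in which changing bonds share an atom and leaves out all else in a structure; in size the members go up to 9 non-hydrogen atoms. C9 bears H9 and a second hydrogen, N1 bears H1 and a second hydrogen, and N3 bears one hydrogen. H9 passes from carbon to carbon: C9-H9 breaks and C2-H9 forms. H1 passes from nitrogen to nitrogen: N1-H1 breaks and N3-H1 forms. C9-N1 rises to a double bond and N3-C2 drops to a single bond. The reacting atoms form a ring of six atoms at the saddle point. The products are methyl formimidate `[H]/[N:1]=[CH:9]\OC`, whose C9 now carries one hydrogen and whose N1 carries one hydrogen, and formamide `[NH2:3][CH:2]=O`, whose C2 now carries the former H9 and whose N3 carries two hydrogens, the former H1 among them. Barriers from the separated molecules, in electronic energy, in the gas phase, on geometries optimised at B3LYP-D3(BJ)/def2-SVP. This step's barrier is 31.7 kcal/mol at B3LYP-D3(BJ)/def2-SVP and 42.3 kcal/mol at ωB97M-V/def2-TZVP: it moves by +10.6 kcal/mol. That move has a median of +10.6 kcal/mol in its class (33 steps computed alike) and runs from +10.0 kcal/mol to +12.0 kcal/mol in eight of ten: this step lies inside that span. What carries over to a next step computed alike is the barrier at B3LYP-D3(BJ)/def2-SVP plus the class's median, with an allowance of 1.4 kcal/mol, as an estimate of the barrier at ωB97M-V/def2-TZVP: of the steps counted, eight of ten or more bear that out. Taken as it is, this step's barrier at B3LYP-D3(BJ)/def2-SVP misses the one at ωB97M-V/def2-TZVP by 10.6 kcal/mol; once the median is added the distance is 0.0 kcal/mol (the sum: 42.3 kcal/mol): within the allowance. The 33 steps counted include this step.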